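Let us put both reactions on the board: `CC(=O)/[CH:9]=[CH:6]/[CH:1]=[CH2:5].Fc1cccc([CH:8]=[O:2])c1>>CC(=O)[C@@H:9]1[CH:6]=[CH:1][CH2:5][C@H:8](c2cccc(F)c2)[O:2]1` for the acetyl member and `F/[CH:9]=[CH:6]/[CH:1]=[CH2:5].Fc1cccc([CH:8]=[O:2])c1>>Fc1cccc([C@@H:8]2[CH2:5][CH:1]=[CH:6][C@H:9](F)[O:2]2)c1` for the fluoro member. Both members share the aldehyde `[O:2]=[CH:8]c1cccc(F)c1`, which brings its carbonyl carbon C8 and its oxygen O2. The diene brings the chain C5, C1, C6, C9. We can read its two ends straight off the drawing. C5 is a bare methylene end, and C9 carries the one group that varies, an acetyl group in one member and a fluorine in the other. That group sits directly on an atom that gains a bond. Two bonds form, C5-C8 and C9-O2, and the product is a six-membered ring. Along the way C8-O2, C1-C5 and C6-C9 drop to single bonds and C1-C6 rises to a double bond.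

The forecaster reasoned that the aldehyde would be the electron-poor partner and that C5 should attack its carbon C8. The forecaster reasoned that fluorine on C9 would donate through its lone pairs and would concentrate electron density at C5. It thought that the acetyl group would withdraw electrons and would deplete C5. It thought that the acetyl oxygen would come near the aryl ring in the endo approach. The forecaster concluded that the fluoro member should have the lower barrier and that a clear gap should separate the two.

What follows is electronic energy at ωB97M-V/def2-TZVP on geometries from B3LYP-D3(BJ)/def2-SVP in the gas phase, with each barrier counted from the separated molecules, wherever nothing else is named. The blind forecast that the fluoro member would have the lower barrier holds: the barrier in electronic energy above the separated molecules at ωB97M-V/def2-TZVP//B3LYP-D3(BJ)/def2-SVP in the gas phase for the acetyl member, 24.8 kcal/mol, is higher than that for the fluoro member, 21.6 kcal/mol. As to the size of the effect, the blind forecast of 4.0 kcal/mol for the gap by which the fluoro member would lie below the other, both barriers taken in electronic energy above the separated molecules at ωB97M-V/def2-TZVP//B3LYP-D3(BJ)/def2-SVP in the gas phase, came out 0.8 kcal/mol too large, which counts as a hit. Read from one member to the other, the barrier in electronic energy above the separated molecules at ωB97M-V/def2-TZVP//B3LYP-D3(BJ)/def2-SVP in the gas phase of the fluoro member lies 3.2 kcal/mol below that of the acetyl member.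

Now we look at the two transition states. The acetyl group and the fluorine both sit on C9. Our next question is the bond that closes there, C9-O2. In the optimised structures, C9-O2 at the transition state of the fluoro member, 1.96 Å, is shorter than that bond at the transition state of the acetyl member, 2.01 Å. At the other end of the diene stands the methylene carbon C5. What do we find for C5-C8? C5-C8 at the transition state of the acetyl member, 2.00 Å, is shorter than that bond at the transition state of the fluoro member, 2.09 Å.

Next we ask how far the two forming bonds have come. The bond orders are of Wiberg's kind, in the IAO basis, at B3LYP-D3(BJ)/def2-SVP. On that measure, the two members are about the same in the mean share of their change in bond order that the two forming bonds have made and the synchronicity, all at the transition state. Along the path, the transition state is central in both members.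

The paths end at `CC(=O)[C@@H]1C=CC[C@H](c2cccc(F)c2)O1` and `Fc1cccc([C@@H]2CC=C[C@H](F)O2)c1`. Setting each product against its starting molecules, the reaction energy in electronic energy between the separate, relaxed molecules of the two sides at ωB97M-V/def2-TZVP//B3LYP-D3(BJ)/def2-SVP in the gas phase for the fluoro member, -29.0 kcal/mol, is lower than that for the acetyl member, -23.4 kcal/mol. For a second pair of barriers, the barrier in electronic energy above the separated molecules at B3LYP-D3(BJ)/def2-SVP in the gas phase for the acetyl member, 20.2 kcal/mol, is higher than that for the fluoro member, 16.8 kcal/mol.

Does the C5-C8 distance at the transition state go along with the barrier here?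

In this pair the lower barrier in electronic energy above the separated molecules at ωB97M-V/def2-TZVP//B3LYP-D3(BJ)/def2-SVP in the gas phase goes with the longer C5-C8 distance at the transition state.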